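`C[C:6]#[N+:1][C-:4](C1OCCO1)[CH:5]=[C:3](C)[CH3:8]>>C/[CH:6]=[N:1]/[C:4](C1OCCO1)=[CH:5]\[C:3](C)=[CH2:8]`

`C[C:6]#[N+:1][C-:4](c1ccco1)[CH:5]=[C:3](C)[CH3:8]>>C/[CH:6]=[N:1]/[C:4](c1ccco1)=[CH:5]\[C:3](C)=[CH2:8]`

As drawn, from left to right, either reaction is a [1,6] shift of hydrogen from a methyl group, cis to the dipole on the far carbon of the vinyl group, to the nitrile carbon of a C-vinyl nitrile ylide, giving a 2-azatriene.

The 1,3-dioxolan-2-yl member and the 2-furyl member share the whole chain from C6 to C8. In each, a methyl group stands on C6, which is triply bonded to N1. N1 carries the formal positive charge and C4 the formal negative charge. C4 is joined to C5, which is doubly bonded to C3. Besides a methyl group, C3 carries C8, the methyl carbon that holds H8. In both reactions, the H8-C6 bond forms and the H8-C8 bond breaks in the same step. C8-C3 rises to a double bond, C3-C5 drops to a single bond, and C5-C4 rises to a double bond. The bond between the nitrile carbon and the nitrogen, drawn triple on the left, is drawn double on the right, and the formal charges are gone. The one group changed stands on C4. In the 1,3-dioxolan-2-yl member it is a saturated ring of five atoms, two of them oxygen, bonded through the carbon between those oxygens. In the 2-furyl member it is a furan ring of five atoms, one of them oxygen, bonded through the carbon next to that oxygen. C4 is bonded to neither C6 nor C8, and its group stands further off from the atoms that exchange H8. The products are neutral azatrienes that keep the group on C4 and end in a methylene group at C8.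

For either member a barrier is the height above the reactant at its lowest located minimum; no lower barrier is named where the two lie within 1.0 kcal/mol; every barrier below is an electronic energy at B3LYP-D3(BJ)/def2-SVP; the geometries come from the gas phase for both media.

In the gas phase the calculation gives 13.6 kcal/mol for the 1,3-dioxolan-2-yl member and 11.2 kcal/mol for the 2-furyl member; between the two lies a gap of 2.4 kcal/mol, the 2-furyl member being the lower.

The barriers in a conductor-like polarizable continuum model of acetonitrile are 13.4 kcal/mol for the 1,3-dioxolan-2-yl member and 12.0 kcal/mol for the 2-furyl member; the 2-furyl member's is the lower by 1.4 kcal/mol.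

The barriers move by -0.2 kcal/mol for the 1,3-dioxolan-2-yl member and by +0.8 kcal/mol for the 2-furyl member between the gas phase and the conductor-like model of acetonitrile; the gap, the 2-furyl member's barrier less the 1,3-dioxolan-2-yl member's, goes from -2.4 kcal/mol to -1.4 kcal/mol: a move of 1.0 kcal/mol.

For the 162 pairs counted in this class, which 148 reactions make up, 1.1 kcal/mol is the median size of a barrier's move and 0.2 kcal/mol that of a gap's; eight of ten gaps move by 0.6 kcal/mol or less; of the 55 pairs with a called gap in the gas phase the order is the same in the conductor-like model of acetonitrile for 48, the other way round for none and too close to call for 7; the class's count takes in this pair too.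

With a further pair of the class in view, the gap in the gas phase stands for the gap in the conductor-like model of acetonitrile, give or take 0.6 kcal/mol in eight cases of ten; the barriers themselves move at least twice as far: 1.1 kcal/mol in the median against 0.2 kcal/mol; the 0.6 kcal/mol comes from the spread of the gaps' moves and says nothing of the error of the continuum model.

With 1.0 kcal/mol, the move of this pair's gap lies beyond the allowance of 0.6 kcal/mol; the 2-furyl member has the lower barrier in the gas phase and in the conductor-like model of acetonitrile alike: the order holds.

How often such an estimate holds was counted on some computed cases of the class; for further cases it may hold less often.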